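How much of the barrier to this ring closure hangs on a group that stands on none of the reacting atoms? Start with the oxazol-2-yl member as drawn: `C/[CH:9]=[CH:5]/[CH:7]=[CH:6]/Cl.c1coc(C[CH:8]=[O:2])n1>>C[C@H:9]1[CH:5]=[CH:7][C@@H:6](Cl)[C@H:8](Cc2ncco2)[O:2]1`. The fluoro member takes the same diene, with the aldehyde `O=CCF` as its partner.

Read the diene along its chain: C9, C5, C7, C6, with a methyl group on C9 and chlorine on C6. The double bonds are C5-C9 and C6-C7. The aldehyde brings C8 and O2. Two bonds form, C6-C8 and C9-O2, and the product is a six-membered ring holding O2. Along the way, C5-C7 rises to a double bond, C6-C7 drops to a single bond, C5-C9 drops to a single bond and C8-O2 drops to a single bond.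

One thing separates the two reactions: the group on the aldehyde's methylene carbon, fluoro in one member and oxazol-2-yl in the other. That methylene carbon is bonded to C8, an atom that gains a bond. The group itself stands one atom away from C8, and none of its own bonds are made or broken.

What does the exchange do to the barrier? Does the length of the new bond at C8 differ between the members? Does anything reach C9-O2, at the other end of the ring?

The setting, unless another is named: electronic energy, ωB97M-V/def2-TZVP//B3LYP-D3(BJ)/def2-SVP, the gas phase, with a barrier measured from the separated molecules. In the calculation, going from the fluoro member to the oxazol-2-yl member lowers the barrier in electronic energy above the separated molecules at ωB97M-V/def2-TZVP//B3LYP-D3(BJ)/def2-SVP in the gas phase by 1.8 kcal/mol, from 21.0 kcal/mol to 19.2 kcal/mol.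

Now the transition states, one member at a time. The group stands beside C8. The bond to ask about next is C6-C8. The optimised structure has C6-C8 at 2.08 Å at the transition state of the fluoro member. Set beside it, the other structure has C6-C8 at 2.05 Å at the transition state of the oxazol-2-yl member.

The bond orders are of Wiberg's kind, in the IAO basis, at B3LYP-D3(BJ)/def2-SVP. With that in hand, what about C9-O2, and how far has each new bond come? The two members are about the same in the C9-O2 distance, the share of its change in bond order that C6-C8 has made and the share of its change in bond order that C9-O2 has made, all at the transition state.

Where on the path does the saddle point sit? The transition state is central in both members.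

And where does the step end? Both products carry the new ring, with chlorine on C6 and the side chain on C8. The reaction energy in electronic energy between the separate, relaxed molecules of the two sides at ωB97M-V/def2-TZVP//B3LYP-D3(BJ)/def2-SVP in the gas phase for the fluoro member, -30.7 kcal/mol, and that for the oxazol-2-yl member, -30.4 kcal/mol, are about the same.

One last comparison takes the barrier at the level used for the geometries: the barrier in electronic energy above the separated molecules at B3LYP-D3(BJ)/def2-SVP in the gas phase for the fluoro member, 14.1 kcal/mol, is higher than that for the oxazol-2-yl member, 12.5 kcal/mol.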